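Which groups sit at the reacting atoms can be read from the reaction as drawn, `C[C:3](O)=[O:4].C=[N:8][CH:5](C)C>>C=[N:8][C:3](C)(O)[O:4][CH:5](C)C`. A class means here the same pattern of bonds that form, break or change their order, between the same elements; its members are steps of two public data sets, computed anew. The left side holds two molecules. One, `C[C:3](=[O:4])O`, is acetic acid: its carboxyl carbon C3 carries a methyl group and a hydroxyl group, and O4 is its carbonyl oxygen, joined to C3 by a double bond. The other, `C=[N:8][CH:5](C)C`, is an imine. Its nitrogen N8 has a double bond to a methylene end and a single bond to C5, and C5 is the central carbon of an isopropyl group, bearing two methyl groups and one hydrogen. Four atoms take part, two from each molecule: C3 and O4 from the acid, N8 and C5 from the imine. Two bonds form and one breaks. N8-C3 forms, joining the imine nitrogen to the carboxyl carbon. C5-O4 forms, joining the isopropyl carbon to the carbonyl oxygen. C5-N8 breaks, so the isopropyl group leaves the nitrogen that carried it. C3-O4 drops to a single bond. The methyl and hydroxyl groups on C3 remain in place, as does the double bond between N8 and the methylene end, and no bond to hydrogen is among those that change. At the saddle point the reacting atoms form a ring of four atoms: N8, C3, O4 and C5. In the product, `C=[N:8][C:3](C)(O)[O:4][CH:5](C)C`, C3 has four single bonds, to its methyl group, its hydroxyl group, O4 and N8, and O4 now bears the isopropyl group. Gas phase, electronic energies, barriers from the separated molecules; the geometries come from B3LYP-D3(BJ)/def2-SVP. From B3LYP/def2-SVP to B3LYP-D3(BJ)/def2-SVP this step's barrier goes from 74.8 kcal/mol to 68.1 kcal/mol: by -6.7 kcal/mol. Among the 121 steps of its class computed alike the median move is -5.4 kcal/mol; between -7.3 kcal/mol and -4.1 kcal/mol lie eight of ten: this step lies inside that span. The barrier at B3LYP/def2-SVP with the class's median added came within 1.9 kcal/mol of the barrier at B3LYP-D3(BJ)/def2-SVP in eight of ten or more of these steps: allow for as much on a next step of the class. For this step too the sum came within the allowance: 69.4 kcal/mol, 1.3 kcal/mol from its barrier at B3LYP-D3(BJ)/def2-SVP; taken as it is, the barrier at B3LYP/def2-SVP misses that at B3LYP-D3(BJ)/def2-SVP by 6.7 kcal/mol; this step is one of the 121 steps counted.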